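Notes to self, starting with what sits on and next to the reacting atoms as drawn: `C[N+:5](=[CH2:2])[N-:1]C(=O)C(F)(F)F.CCO[C:7]#[CH:3]>>CCO[C:7]1=[CH:3][N:1](C(=O)C(F)(F)F)[N:5](C)[CH2:2]1`. The step drawn here, read from left to right, is a 1,3-dipolar cycloaddition of an azomethine imine to an alkyne.

In the azomethine imine the reacting atoms at the two ends are C2 and N1, with N5 between them. C2 is a methylene end with two hydrogens, joined by a double bond to N5. N5 bears a methyl group and the formal positive charge. N1, bonded to N5, bears the formal negative charge and a trifluoroacetyl group, attached through its carbonyl carbon. The trifluoromethyl group stands on that carbonyl carbon.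

The alkyne is ethoxyacetylene. C7 bears the ethoxy group through its oxygen, and C3, at the other end of the triple bond, bears a hydrogen.

The ends pair up like this: C2-C7 forms, joining the methylene end to the ethoxy-bearing carbon, and N1-C3 forms, joining the acylated nitrogen to the carbon with the hydrogen. C2-N5 drops to a single bond. C7-C3 drops to a double bond.

New in the product is a neutral five-membered ring with its two nitrogens adjacent. C2 is now a ring methylene between N5 and C7. C7 bears the ethoxy group on the ring double bond, and C3 bears its hydrogen on the same double bond and a bond to N1. Both formal charges are gone.

Counted from the separated molecules: electronic energies, gas phase, geometries from B3LYP-D3(BJ)/def2-SVP throughout. At M06-2X/def2-TZVP this step's barrier is 14.0 kcal/mol, at ωB97M-V/def2-TZVP 12.8 kcal/mol: a move by -1.2 kcal/mol. The median move among 392 steps of its class computed alike is -1.1 kcal/mol; between -1.6 kcal/mol and -0.5 kcal/mol fall eight of ten moves: this step lies inside that span. For a next step computed alike expect the barrier at ωB97M-V/def2-TZVP within 0.6 kcal/mol of its barrier at M06-2X/def2-TZVP plus the class's median: among the steps counted the allowance covered eight of ten or more. Before anything is added, this step's two barriers stand 1.2 kcal/mol apart; the class's median added gives a sum of 12.9 kcal/mol, 0.1 kcal/mol away: within the allowance. The 392 steps counted include this step.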